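In `COc1cccc[n:2]1` the ring carbon next to N2 bears a methoxy group, and N2 has no hydrogen and no formal charge. In `C1CC1[C:5](=[O:3])[O:9][OH:1]` C5 bears a cyclopropyl group, and the peroxy chain runs from C5 through O9 and O1 to H1. The step as drawn is `COc1cccc[n:2]1.C1CC1[C:5](=[O:3])[O:9][OH:1]>>COc1cccc[n+:2]1[O-:1].C1CC1[C:5]([OH:3])=[O:9]`. The step drawn here, read from left to right, is an oxidation of a pyridine at nitrogen to its N-oxide by a peracid.

What stands on the product side? Two molecules stand there, as on the reactant side. The pyridine has become `COc1cccc[n+:2]1[O-:1]`, its N-oxide, and the peracid has become `C1CC1[C:5]([OH:3])=[O:9]`, a cyclopropanecarboxylic acid.

Which bonds are new, and between which atoms? N2-O1 forms, joining the ring nitrogen to the outer oxygen of the peroxy chain. H1-O3 forms as well, placing the hydrogen on what was the carbonyl oxygen of the peracid.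

Which bonds are gone? O1-O9 breaks, which cuts the peroxy chain, and O1-H1 breaks. On the right O1 has neither of its former partners, and N2 is its one neighbour there.

What changes at C5, between O3 and O9? On the left O3 is the doubly bonded oxygen and O9 the singly bonded one. On the right the roles are exchanged: C5-O3 drops to a single bond, and O9-C5 rises to a double bond.

Which formal charges appear? On the right N2 carries a plus charge and O1 a minus charge, one at each end of the new bond, and the carboxylic acid is drawn uncharged.

The level is B3LYP-D3(BJ)/def2-SVP in the gas phase, for geometries and harmonic frequencies too; the class is one in which two molecules become two others; both reaction energies are differences between the separate, relaxed molecules of the two sides, product side less reactant side; for the free energies every species is an ideal gas at 1 atm and 298.15 K; the entropy term is minus the temperature times the change of entropy, product side less reactant side, a plus sign for entropy lost. For this step the calculation gives a reaction energy of -16.3 kcal/mol in electronic energy and of -15.8 kcal/mol in free energy: its correction is +0.5 kcal/mol. By itself the entropy term is +0.2 kcal/mol: no molecule is gained or lost, so almost none of the free motion becomes vibration, or vibration free motion; what is left of the correction, +0.3 kcal/mol, is zero-point energy and thermal enthalpy. Leaving the class aside and counting all 2,488 computed steps in which two molecules become two others, none larger than 24 non-hydrogen atoms, the median of the corrections is +1.9 kcal/mol and four in five fall between -0.1 kcal/mol and +3.9 kcal/mol; for a similar step of a class not counted here the rule by the count of molecules lets the electronic reaction energy stand as the estimate; margin 3.9 kcal/mol. A step run backwards has the opposite correction, though, so that estimate holds only for steps like those counted. Among 58 counted steps of this class the median correction is +1.0 kcal/mol; +0.8 kcal/mol to +1.7 kcal/mol holds four in five; this step's own correction lies under that range. The reaction energy in free energy of a further step of this class is estimated as its electronic reaction energy plus 1.0 kcal/mol, the margin being 0.7 kcal/mol, which is that range's greatest distance from the median and holds at least four in five of the counted corrections; both margins are on the correction between the two kinds of energy, neither on the level's own error; the class's margin, 0.7 kcal/mol, is more than half of its median correction's 1.0 kcal/mol: the class's rule tells the sign of the correction rather than its size. Worked on this step, the rule by the count of molecules keeps -16.3 kcal/mol; the calculation has -15.8 kcal/mol; the two lie 0.5 kcal/mol apart, inside the count's margin of 3.9 kcal/mol. By the class's rule the estimate is -16.3 kcal/mol plus 1.0 kcal/mol, or -15.3 kcal/mol: a gap of 0.5 kcal/mol to the computed -15.8 kcal/mol, inside that rule's margin of 0.7 kcal/mol; of the two rules neither lands nearer; since the class's margin is the longer side of the class's range, a step beyond the end nearer the median can still lie inside that margin.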